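Seeing `C=C[N:2]=[N+:1]=[N-:3].CCO[C:9]1=[CH:8]CCC1>>C=C[N:2]1[N:1]=[N:3][C@:9]2(OCC)CCC[C@H:8]12`, the forecaster thought of one transition state in which both new bonds would close.

The step drawn here, read from left to right, is a 1,3-dipolar cycloaddition of an azide to an alkene.

Partner A is `C=C[N:2]=[N+:1]=[N-:3]`, which bears N1, N2 and N3, and partner B is `CCO[C:9]1=[CH:8]CCC1`, which bears C8 and C9. N2 carries the vinyl group and N3 is the terminal nitrogen of the azide. C9 carries the ethoxy group, and C8 is the other carbon of the double bond, with one hydrogen on it. Two bonds form, N2-C8 and N3-C9, and the new ring has five atoms: N2, N1, N3, C9 and C8.

How high should the barrier be? The forecaster reasoned that the ethoxy group would make the alkene electron-rich, with C8 as its nucleophilic end and C9 as its electrophilic end. It reasoned that N3 would be the electrophilic end of the azide. The forecaster concluded that pairing C8 with N2 and C9 with N3 would run against the natural polarity match. It expected the partners to gain less from charge transfer than in the alternative orientation, and it judged that the barrier would be raised on that account.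

What should the two forming bonds look like at the transition state? The forecaster argued that N2-C8 would be the more advanced bond, since it would join the nucleophilic carbon to what the forecaster mistook for the nitrogen best able to accept electron density in this orientation; the electrophilic end of the azide is the terminal N3 in either orientation. It expected N3-C9 to stay longer, at the quaternary carbon that bears the ethoxy group. The forecaster judged that both bonds would be short of full formation and strongly perturbed from the separated partners, and it concluded that the transition state would be central.

The calculation takes up the energy first, and here the level is ωB97M-V/def2-TZVP//B3LYP-D3(BJ)/def2-SVP in the gas phase, energies are told in electronic energy and a barrier is measured from the complex of the two partners, save where something else is named. It gives a barrier of 24.2 kcal/mol at ωB97M-V/def2-TZVP//B3LYP-D3(BJ)/def2-SVP in the gas phase, in electronic energy, above the complex of the two partners. The blind forecast of 22.0 kcal/mol for the barrier in electronic energy above the complex of the two partners at ωB97M-V/def2-TZVP//B3LYP-D3(BJ)/def2-SVP in the gas phase turned out 2.2 kcal/mol too low. The whole step comes with a reaction energy of -31.7 kcal/mol at ωB97M-V/def2-TZVP//B3LYP-D3(BJ)/def2-SVP in the gas phase, in electronic energy, between the minima at the two ends of the path.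

How close do the reacting atoms come at the saddle point? The optimised structure has N2-C8 at 2.17 Å at the transition state. The forecast of 2.10 Å for N2-C8 turned out 0.07 Å too short, which counts as a hit. The second new bond appears with N3-C9 at 2.22 Å. The forecast of 2.32 Å for N3-C9 turned out 0.10 Å too long, which counts as a hit. Side by side, N2-C8 at the transition state, 2.17 Å, is shorter than N3-C9, 2.22 Å. The closed ring has N2-C8 at 1.46 Å at the product end of the path and N3-C9 at 1.49 Å.

Which way does charge move between the partners? For this question and the next, by bond order is meant the Wiberg bond order in the IAO basis, by charge the IAO charge, at B3LYP-D3(BJ)/def2-SVP. Among the frontier orbitals, partner B has the HOMO of partner B at -5.7 eV at B3LYP-D3(BJ)/def2-SVP, and partner A has the LUMO of partner A at -1.1 eV at B3LYP-D3(BJ)/def2-SVP. The gap from the HOMO of partner A to the LUMO of partner B at B3LYP-D3(BJ)/def2-SVP, 7.6 eV, is larger than the gap from the HOMO of partner B to the LUMO of partner A at B3LYP-D3(BJ)/def2-SVP, 4.5 eV. At the saddle point, partner B has given up 0.15 e of charge at the transition state, and partner A has taken up 0.15 e of charge at the transition state.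

How far have the bonds come? The two new bonds show an N2-C8 bond order of 0.30 at the transition state and an N3-C9 bond order of 0.30. Inside the partners, the calculation has a C8-C9 bond order of 1.43, an N2-N1 bond order of 1.36 and an N1-N3 bond order of 2.09. The path runs in one stage, and along the path N2-C8 and N3-C9 change together. In numbers, on average the two forming bonds stand at 32% of their change in bond order at the transition state.

The blind forecast that the transition state would be central does not hold: the transition state is early.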